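`C[N+:5](=[CH2:2])[CH2-:7].CC/[CH:8]=[CH:3]/C>>CC[C@H:8]1[CH2:7][N:5](C)[CH2:2][C@@H:3]1C`

`C[N+:5](=[CH2:2])[CH2-:7].CO/[CH:8]=[CH:3]/C>>CO[C@@H:8]1[CH2:7][N:5](C)[CH2:2][C@H:3]1C`

As drawn, from left to right, either reaction is a 1,3-dipolar cycloaddition of an azomethine ylide to an alkene.

The two structures differ at one place: the group on C8 is ethyl in the ethyl member and methoxy in the methoxy member, bound there through its oxygen. C8 is itself a reacting atom, one end of the alkene and one end of a new bond. All else is common to both reactions. The azomethine ylide is a chain of three atoms, C2, N5 and C7, with a methyl group and a positive formal charge on N5 and a negative formal charge on C7. The alkene joins C8 to C3, and C3 carries a methyl group. In both members, C2-C3 forms and C7-C8 forms. No bond breaks as drawn; C2-N5 drops to a single bond, and so does C3-C8. Each product is a saturated ring of five atoms, N5, C2, C3, C8 and C7, with methyl groups on N5 and C3 and the ethyl or methoxy group on C8.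

All barriers here are electronic energies in the gas phase; a gap is called only where it is larger than 1.0 kcal/mol; the energies at both levels rest on the geometries optimised at B3LYP-D3(BJ)/def2-SVP; a barrier means, for both members, the height above the separated molecules. Each member's transition state is the endo one; the exo paths are not compared here. Endo and exo go by the alkene's methyl group here, and not by the group that is varied. For the ethyl member the barrier at M06-2X/def2-TZVP is 2.2 kcal/mol, for the methoxy member it is 4.1 kcal/mol, a gap of 1.9 kcal/mol with the ethyl member as the lower. At ωB97M-V/def2-TZVP, the ethyl member has a barrier of 2.1 kcal/mol and the methoxy member one of 4.0 kcal/mol; between the two lies a gap of 1.9 kcal/mol, the ethyl member being the lower. The change from M06-2X/def2-TZVP to ωB97M-V/def2-TZVP moves the ethyl member's barrier by -0.1 kcal/mol and the methoxy member's by -0.1 kcal/mol; the gap, the methoxy member's barrier less the ethyl member's, stays at +1.9 kcal/mol: unchanged to the tenth. Taking the counted pairs of the class together, 128 pairs of 141 reactions, the sizes of the moves have these medians: 0.2 kcal/mol for a barrier, 0.2 kcal/mol for a gap; for eight of ten gaps the move is 0.4 kcal/mol or less; of the 89 pairs whose gap is called at M06-2X/def2-TZVP, the order at ωB97M-V/def2-TZVP is the same in 85, the reverse in none and too close to call in 4; this pair is among those counted. Where a further pair of the class comes in, the gap at ωB97M-V/def2-TZVP is usually found within 0.4 kcal/mol of the gap at M06-2X/def2-TZVP; a single barrier moves no further here than a gap: 0.2 kcal/mol in the median against 0.2 kcal/mol; these numbers leave aside how near either level comes to the truth. Here the gap moves by 0.0 kcal/mol, which is within the allowance of 0.4 kcal/mol; and the order stands: the lower barrier is the ethyl member's at M06-2X/def2-TZVP and at ωB97M-V/def2-TZVP.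

How often such an estimate holds was counted on some computed cases of the class; for further cases it may hold less often.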